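`[Br-:8].C#CC[N+:9](C)(C)[CH3:3]`

Br8-C3 has to form and C3-N9 has to break, and those two bonds are the whole list of changes in `[Br-:8].C#CC[N+:9](C)(C)[CH3:3]>>[Br:8][CH3:3].C#CC[N:9](C)C`.

As drawn, from left to right, this step is a bimolecular nucleophilic substitution at an onium salt by an anion.

I take the partners one at a time. The anion is `[Br-:8]`, a lone bromide with one negative charge. Br8 has no bond at all on this side. The cation is `C#CC[N+:9](C)(C)[CH3:3]`, and I read it atom by atom. N9 carries the positive charge and four carbon substituents. Three of them are methyl groups, and C3 is the labelled one. The fourth is a methylene that leads to a terminal triple bond. None of the bonds in that chain stands on my list.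

Now the other side. The products are `[CH3:3][Br:8]` and `C#CC[N:9](C)C`. C3 ends up bonded to Br8 and keeps its three hydrogens. N9 gives up C3 and stays bonded to its other three carbons. The charge count balances: plus one and minus one on the left, nothing on the right. I note that and move on.

C3 is the one atom that both bonds share. I commit to watching it. I fix my terms now. The level is B3LYP-D3(BJ)/ma-def2-SVP (with p functions on hydrogen) in a conductor-like polarizable continuum model of acetonitrile, the energies are given in electronic energy and a barrier is counted from the complex of the two partners, unless something else is named; the geometries were optimised in that medium too. By bond order is meant the Wiberg bond order in the IAO basis.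

I look at the two bonds on C3. 22% into the stretch of the path in which the bonds change, the electronic energy at B3LYP-D3(BJ)/ma-def2-SVP (with p functions on hydrogen) in a conductor-like polarizable continuum model of acetonitrile stands at 19.1 kcal/mol above the complex of the two partners; Br8-C3 is 2.70 Å long (bond order 0.14), C3-N9 is 1.79 Å long (0.74).

Now the top of the path. Where does the transition state lie? The transition state lies at 62% of the stretch of the path in which the bonds change. How high is the climb to it? The calculation arrives at a barrier of 33.7 kcal/mol above the complex of the two partners, in electronic energy at B3LYP-D3(BJ)/ma-def2-SVP (with p functions on hydrogen) in a conductor-like polarizable continuum model of acetonitrile. Beside that stands a barrier of 36.2 kcal/mol above the complex of the two partners, in electronic energy at ωB97M-V/def2-TZVP//B3LYP-D3(BJ)/ma-def2-SVP (with p functions on hydrogen) in a conductor-like polarizable continuum model of acetonitrile. Is this transition state early or late? Judged by how far the bond changes have come at the transition state, 65% on average (under 40% early, over 60% late), the transition state is late; the per cent of the stretch says where it lies on the way, which is another measure. The path runs in one stage.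

I go on past the top and return to Br8-C3 and C3-N9. 77% into the stretch of the path in which the bonds change, the electronic energy at B3LYP-D3(BJ)/ma-def2-SVP (with p functions on hydrogen) in a conductor-like polarizable continuum model of acetonitrile stands at 32.2 kcal/mol above the complex of the two partners; Br8-C3 is 2.21 Å long (bond order 0.76), C3-N9 is 2.37 Å long (0.17). The path goes on beyond the point at 77% of that stretch: the energy there is still 5.7 kcal/mol above the minimum at the product end of the path. The step carries a reaction energy that comes to 26.5 kcal/mol between the minima at the two ends of the path, in electronic energy at B3LYP-D3(BJ)/ma-def2-SVP (with p functions on hydrogen) in a conductor-like polarizable continuum model of acetonitrile.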